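Start with the drawing of `C[CH2:4][CH:9](C)[NH:1][N:3]=[O:8]`. C9 is a carbon carrying one hydrogen, a methyl group, the nitrogen N1 and the methylene carbon C4, which is the inner carbon of an ethyl group. N1 bears a hydrogen and is bonded to N3, and N3 is double-bonded to the terminal oxygen O8. In the product `C[CH-]/[NH+]=N\OCC` the ethyl group sits on oxygen. Written with labels, the step is `C[CH2:4][CH:9](C)[NH:1][N:3]=[O:8]>>C[CH2:4][O:8]/[N:3]=[NH+:1]\[CH-:9]C`.

Two bonds change as drawn. C9-C4 breaks, and C4-O8 forms. The ethyl group leaves C9 and arrives on O8, which stands three bonds along the chain from C9. The product is drawn with a negative formal charge on C9 and a positive one on N1, and the double bond now stands between N3 and N1. At the saddle point the reacting atoms C4, C9, N1, N3 and O8 form a ring of five atoms.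

A carbon-carbon single bond has to be given up here, and the product carries separated formal charges. How high is the climb, and where does the product end of the path lie? One convention comes before any energy: energies are given in electronic energy at B3LYP-D3(BJ)/def2-SVP in the gas phase, unless something else is named, and a barrier is counted from the minimum at the reactant end of the path. For the climb the calculation gives a barrier of 71.7 kcal/mol in electronic energy above the minimum at the reactant end of the path at B3LYP-D3(BJ)/def2-SVP in the gas phase. For the product end it gives a 35.2 kcal/mol reaction energy in electronic energy between the minima at the two ends of the path at B3LYP-D3(BJ)/def2-SVP in the gas phase.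

A bench chemist quoting such a number wants to know what becomes of it when the level changes. The saddle point and both minima stay as optimised, and each further level is a single point on them. What does the next level say? The calculation gives a barrier of 78.1 kcal/mol in electronic energy above the minimum at the reactant end of the path at M06-2X/def2-TZVP//B3LYP-D3(BJ)/def2-SVP in the gas phase. Set against the geometry's own level, in electronic energy in the gas phase, the change from B3LYP-D3(BJ)/def2-SVP to M06-2X/def2-TZVP//B3LYP-D3(BJ)/def2-SVP raises the barrier, counted from the minimum at the reactant end of the path, by 6.4 kcal/mol. For the two ends of the path it gives a 36.4 kcal/mol reaction energy in electronic energy between the minima at the two ends of the path at M06-2X/def2-TZVP//B3LYP-D3(BJ)/def2-SVP in the gas phase.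

And the third level? Here the calculation gives a barrier of 79.2 kcal/mol in electronic energy above the minimum at the reactant end of the path at ωB97M-V/def2-TZVP//B3LYP-D3(BJ)/def2-SVP in the gas phase, along with a 39.5 kcal/mol reaction energy in electronic energy between the minima at the two ends of the path at ωB97M-V/def2-TZVP//B3LYP-D3(BJ)/def2-SVP in the gas phase. Against the geometry's own level, in electronic energy in the gas phase, the change from B3LYP-D3(BJ)/def2-SVP to ωB97M-V/def2-TZVP//B3LYP-D3(BJ)/def2-SVP raises the barrier, counted from the minimum at the reactant end of the path, by 7.5 kcal/mol.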